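Before any calculation, a forecaster could see the drawn structures, the bonds that change, the level and the medium, and could see no computed number. The step as drawn is `CC[C:8](=O)[O:6]/[C:5](C)=[N:2]/c1ccc(C#N)cc1>>CC[C:8](=O)[N:2](c1ccc(C#N)cc1)[C:5](C)=[O:6]`. The step drawn here, read from left to right, is a Mumm rearrangement. In the reactant the propanoyl carbon C8 is bound to O6, and O6 is bound to C5, which carries a methyl group and a double bond to N2. N2 carries a benzene ring with a cyano group para to the nitrogen. In the product N2 is bound to C8, to C5 and to that ring, and C5 is a carbonyl carbon with O6 as its oxygen. Between the two drawings N2-C8 forms and O6-C8 breaks, while C5-O6 rises to a double bond and C5-N2 drops to a single bond.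

The forecaster pictured a single step in which C8 would be partly bonded to both N2 and O6, inside a ring closed by N2, C5, O6 and C8. The forecaster reasoned that N2 would be a weak attacker, since its lone pair should be partly delocalized into the aryl ring and the cyano group should pull further density away. The ring at the saddle point should also distort the angles at each of its atoms and add to the barrier. O6 was thought to be a good leaving atom because it would become a carbonyl oxygen. The forecaster expected a downhill overall change to temper the barrier. The forecaster judged the barrier by setting the weak nitrogen and the ring against these two gains. The forecaster reasoned that the energy released should pull the saddle point toward the reactant side, but that the ring should keep both distances close to one another. N2-C8 was thought to be somewhat shorter than O6-C8 at the saddle point. The forecaster concluded that the transition state would be central.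

Energies come next, and the level is ωB97M-V/def2-TZVP//B3LYP-D3(BJ)/def2-SVP in the gas phase, the energies are given in electronic energy and a barrier is counted from the reactant at its lowest located minimum, unless something else is named. In the calculation, the climb to the saddle point comes out as a barrier of 20.6 kcal/mol in electronic energy above the reactant at its lowest located minimum at ωB97M-V/def2-TZVP//B3LYP-D3(BJ)/def2-SVP in the gas phase. The blind forecast of 30.0 kcal/mol for the barrier in electronic energy above the reactant at its lowest located minimum at ωB97M-V/def2-TZVP//B3LYP-D3(BJ)/def2-SVP in the gas phase proved 9.4 kcal/mol too high. The step as a whole carries a -10.2 kcal/mol reaction energy in electronic energy between the reactant and the product, each at its lowest located minimum at ωB97M-V/def2-TZVP//B3LYP-D3(BJ)/def2-SVP in the gas phase.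

The lengths of the changing bonds are the next question. For the bond that forms, the optimised structures have N2-C8 at 1.43 Å at the product end of the path and N2-C8 at 1.92 Å at the transition state. The forecast of 1.85 Å for N2-C8 proved 0.07 Å too short, which counts as a hit. For the bond that breaks, the computed path has O6-C8 at 1.41 Å at the reactant end of the path and O6-C8 at 1.81 Å at the transition state. The forecast of 1.95 Å for O6-C8 proved 0.14 Å too long, which counts as a hit. But the guess that N2-C8 would be somewhat shorter than O6-C8 at the saddle point does not hold: N2-C8 is the longer of the two.

How far the bonds have changed at the saddle point is a matter of bond orders and charges, and the bond orders are of Wiberg's kind, in the IAO basis and the charges are IAO charges, at B3LYP-D3(BJ)/def2-SVP. The computed saddle point carries an N2-C8 bond order of 0.40 at the transition state and an O6-C8 bond order of 0.44. The bonds from C5 to its two heteroatoms appear with a C5-O6 bond order of 1.36 and a C5-N2 bond order of 1.46. Charges are read atom by atom, each beside its value in the reactant. For the leaving oxygen the calculation has O6 with a charge of -0.33 e at the reactant end of the path and O6 with a charge of -0.42 e at the transition state. For the nitrogen it has N2 with a charge of -0.33 e at the reactant end of the path and N2 with a charge of -0.29 e at the transition state. The migrating carbon shows C8 with a charge of 0.54 e at the reactant end of the path and C8 with a charge of 0.50 e at the transition state. The share of each bond's change comes last. N2-C8 stands at 38% of its change in bond order, and O6-C8 stands at 52% of its change in bond order. On average the two forming and breaking bonds stand at 45% of their change in bond order, and the step shows a synchronicity of 0.84 at the transition state. On the position of the saddle point, the blind forecast that the transition state would be central holds: the saddle point is central.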